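In `C[SiH:2](C)[O:8]/[CH:1]=[CH:4]\[C:7](c1cc(F)cc(F)c1)=[O:5]>>C[SiH:2](C)[O:5]/[C:7](c1cc(F)cc(F)c1)=[CH:4]\[CH:1]=[O:8]`, the bond to be made is O5-Si2 and the bond to be broken is O8-Si2.

As drawn, from left to right, this step is a 1,5-shift of a silyl group between the two oxygens of a silyl enol ether of a 1,3-dicarbonyl compound.

What is the reactant, `C[SiH:2](C)[O:8]/[CH:1]=[CH:4]\[C:7](=[O:5])c1cc(F)cc(F)c1`? Its silicon, Si2, bears two methyl groups, one hydrogen and O8. O8 is the oxygen of an enol ether: it is bonded to C1, and C1, which carries one hydrogen, has a double bond to C4. C4 also carries one hydrogen and is bonded to C7, the carbon of a ketone, whose oxygen is O5. O8 and C7 stand cis across the C4-C1 double bond.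

What else is attached at the reacting atoms? C7 bears a phenyl ring with a fluorine atom at each of the two positions meta to C7. That ring is the one group other than hydrogen on the chain of O8, C1, C4, C7 and O5. The two methyl groups and the hydrogen stay on Si2.

Which bonds change besides the two at silicon? Along the chain, C7-C4 rises to a double bond and C1-O8 rises to a double bond, while O5-C7 drops to a single bond and C4-C1 drops to a single bond.

What is new in the product, `C[SiH:2](C)[O:5]/[C:7](=[CH:4]\[CH:1]=[O:8])c1cc(F)cc(F)c1`? Si2 is now bonded to O5. C7 is the enol ether carbon and still bears the fluorinated ring, and C1 is the carbon of an aldehyde, with O8 as its oxygen. O5 and C1 stand cis across the new C7-C4 double bond.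

Electronic energies in the gas phase, barriers from the reactant at its lowest located minimum; both levels on geometries from B3LYP-D3(BJ)/def2-SVP.

-1.3 kcal/mol: by so much this step's barrier moves from M06-2X/def2-TZVP, 9.3 kcal/mol, to ωB97M-V/def2-TZVP, 8.0 kcal/mol. In its class, 96 steps computed alike, the same change comes to -1.3 kcal/mol in the median and to between -1.8 kcal/mol and -0.6 kcal/mol in eight of ten: this step lies inside that span. For a next step of this class computed alike: add the class's median to the barrier at M06-2X/def2-TZVP and allow for 0.7 kcal/mol: in eight of ten or more of these steps the sum lay that near the barrier at ωB97M-V/def2-TZVP. On this step itself 9.3 kcal/mol with the median added gives 8.0 kcal/mol, 0.0 kcal/mol from the 8.0 kcal/mol at ωB97M-V/def2-TZVP: within that allowance; taken as it is, the barrier at M06-2X/def2-TZVP misses that at ωB97M-V/def2-TZVP by 1.3 kcal/mol; this step is itself among the 96 steps counted.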